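`Cl[C:2]([CH:10]=[C:9]=[O:5])=[O:8].C[Si](C)(C)[C:4]#[CH:3]>>C[Si](C)(C)[c:4]1[o:8][c:2](Cl)[cH:10][c:9](=[O:5])[cH:3]1`

`Cl[C:2]([CH:10]=[C:9]=[O:5])=[O:8].CCO[C:4]#[CH:3]>>CCO[c:4]1[o:8][c:2](Cl)[cH:10][c:9](=[O:5])[cH:3]1`

Taken from left to right as drawn, each of the two reactions is a [4+2] cycloaddition of an alpha-oxoketene with an alkyne to a 4H-pyran-4-one.

The single change between the two reactions is one group on C4: the trimethylsilyl member carries a trimethylsilyl group there, bonded through silicon, and the ethoxy member an ethoxy group, bonded through its oxygen. On the left-hand side of each reaction stand two molecules. One is the same alpha-oxoketene in both: C9 bears O5 and is doubly bonded to C10, and C10 is joined to C2, which bears O8 and the chlorine. The other is a terminal alkyne with a triple bond C4-C3, hydrogen on C3 and the varied group on C4. On the right-hand side stands one molecule, a six-membered ring of O8, C2, C10, C9, C3 and C4, with O5 outside the ring on C9 and the chlorine on C2. Two bonds are new there, O8-C4 and C9-C3, and the drawing shows no bond between labelled atoms gone. O8-C2 drops to a single bond, C2-C10 rises to a double bond, C10-C9 drops to a single bond, and C4-C3 drops to a double bond. On both sides the varied group sits directly on C4, an atom of the new bond O8-C4, and next to C3, an atom of the new bond C9-C3.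

What is compared throughout is the electronic reaction energy at B3LYP-D3(BJ)/def2-SVP; for both members the reaction energy is taken between the separate, relaxed molecules of the two sides, right-hand side less left-hand side; reactants and products keep their gas-phase structures, and the solvent model is applied to these in a single-point calculation; two reaction energies within 1.0 kcal/mol of each other are too close to call; otherwise the more negative one is named as the lower.

The trimethylsilyl member's reaction energy in the gas phase amounts to -44.6 kcal/mol, the ethoxy member's to -61.9 kcal/mol: a difference of 17.3 kcal/mol, and the ethoxy member lies lower.

In a conductor-like polarizable continuum model of toluene the reaction energy of the trimethylsilyl member is -44.0 kcal/mol and that of the ethoxy member -61.8 kcal/mol; the two differ by 17.8 kcal/mol, with the ethoxy member the lower.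

On paper, the ethoxy member's reaction forwards and the trimethylsilyl member's backwards add up to an exchange, whose energy is the ethoxy member's reaction energy less the trimethylsilyl member's.

On going from the gas phase to the conductor-like model of toluene the reaction energy of the trimethylsilyl member shifts by +0.6 kcal/mol, the one of the ethoxy member by +0.1 kcal/mol; that takes the difference from -17.3 kcal/mol to -17.8 kcal/mol: a change of 0.5 kcal/mol.

From 231 reactions of this class 335 pairs were formed and counted: a reaction energy shifts by 0.6 kcal/mol in the median, a difference by 0.2 kcal/mol (sizes only); eight in ten differences change by 0.5 kcal/mol at most; a lower member can be named in the gas phase in 218 pairs: in the conductor-like model of toluene the same member is lower in 208, the other in none, and the call is too close in 10; this pair is one of the pairs counted for the class.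

If a pair is a new one of this class, take the difference in the conductor-like model of toluene to be its value in the gas phase: within 0.5 kcal/mol of that value eight times out of ten; the lower member stays the lower in 208 of 218 pairs that can be ranked; for a single reaction energy the median shift is 0.6 kcal/mol: at least twice a difference's 0.2 kcal/mol; the accuracy of the continuum model is not what these counts test.

For this pair the rule is off by 0.5 kcal/mol, a miss within the 0.5 kcal/mol that covers eight pairs in ten; in the gas phase as in the conductor-like model of toluene, the lower reaction energy belongs to the ethoxy member.

How often such an estimate holds was counted on some computed cases of the class; for further cases it may hold less often.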